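`[N:3](C(C)(C)C)(CCC[CH2:7][Br:9])CC1C(N(C(C)(C=1)C)O)(C)C`

How much of the N3-C7 bond and how much of the C7-Br9 bond exist at the saddle point of this step? Drawn out, the step is `[N:3](C(C)(C)C)(CCC[CH2:7][Br:9])CC1C(N(C(C)(C=1)C)O)(C)C>>C(C)(C)([N+:3]1(CCC[CH2:7]1)CC1=CC(C)(C)N(O)C1(C)C)C.[Br-:9]`. The reaction is a cyclisation in which an amine expels bromide from its own chain.

One bond forms, N3-C7, and one breaks, C7-Br9. N3 is a neutral tertiary amine nitrogen: it carries a tert-butyl group, a methylene that joins it to a ring, and a chain of four carbons. C7 is the terminal methylene of that chain and bears Br9. The ring on the methylene is five-membered, holds a carbon-carbon double bond and has a hydroxyl group on its nitrogen; none of its bonds stand among those that change. The product has two five-membered rings. There N3 is formally positive and bromide is a separate anion, so one neutral molecule has become two charged species.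

What are the two bond lengths on either side of the saddle point? For scale, the computation gives a C7-Br9 separation of 1.95 Å at the path's reactant end and N3-C7 at 1.53 Å at the product end of the path. The optimised saddle-point structure has lengths of 2.03 Å for N3-C7 and 2.55 Å for C7-Br9 at the saddle point.

A note for later: GFN2-xTB yielded the bond orders, of Wiberg's kind. How much bonding does each pair of atoms keep there? The computed values are a bond order of 0.36 for N3-C7 at the saddle point, beside a bond order of 0.51 for C7-Br9.

Now the energies: gas-phase free energy (Grimme's treatment of low modes, 1 atm and 298 K) is meant, measured from the path's first minimum, save where noted. Both energies and geometries were taken from OrbMol v2, which is a neural network potential.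

How high is the climb, and where does the step finish once the charges are separated? The calculation puts it at a barrier of 30.7 kcal/mol. The balance of the whole step is a 12.8 kcal/mol reaction energy, from one end of the path to the other, the products staying together as an ion pair. The path was followed from one initial conformer. The potential was trained to match ωB97M-V in def2-TZVPD. The reaction energy is uphill only because nothing solvates the ions in the gas phase: in a polar solvent such a ring closure runs downhill, to the ammonium salt.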